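In `COC(=O)[C:2]1=[CH:8][C@H:1]2C[C@@H](OC)[C@@H:3]1[O:7][C:4]2=O>>COC(=O)[C:2]1=[CH:3][C@H](OC)C[CH:1]=[CH:8]1.O=[C:4]=[O:7]` the methyl ester group sits on C2, which is double-bonded to C8 and singly bonded to C3. C3 carries one hydrogen and O7, and its other ring neighbour is the carbon with the methoxy group. C8 carries one hydrogen and links C2 to C1. C1 also carries one hydrogen and is bonded to C4 and to a methylene carbon, and that methylene carbon is joined to the methoxy-bearing carbon. The starting material is a lactone with a six-membered carbon ring. C1 and C3 are joined a second way, through the lactone link: C4 is the carbonyl carbon, bonded to C1, and O7 is the lactone oxygen, bonded to C3 and C4. In the reaction this link leaves the ring: C1-C4 breaks and C3-O7 breaks, and O7-C4 rises to a double bond. C4 now bears two doubly bonded oxygens, and the molecule it has become is carbon dioxide. In the ring, C8-C2 drops to a single bond, while C1-C8 and C2-C3 each rise to a double bond. The ring product is a cyclohexadiene, with C1 and C3 each bearing one hydrogen and a new double bond. As drawn, this reaction is a retro-Diels-Alder loss of carbon dioxide from the bicyclic adduct of a 2-pyrone and an alkene; a card (the numbers of one class's reactions, counted together) of that class is counted over 57 such reactions that we have computed ourselves; without exception they start from the adduct of 2-pyrone, methyl 2-pyrone-3-carboxylate or methyl 2-pyrone-5-carboxylate, and a monosubstituted alkene. A barrier counts from the minimum at the reactant end of the path; all energies are electronic, at ωB97M-V/def2-TZVP//B3LYP-D3(BJ)/def2-SVP in the gas phase. With 38.5 kcal/mol as their median, eight of ten of the card's barriers fall between 35.9 kcal/mol and 39.8 kcal/mol. The card's test on itself: each member is left out in turn and given the median of the others; the mean absolute error is 1.1 kcal/mol, and 81% of the estimates lie within two kcal/mol. Made without this reaction, the estimate is 38.4 kcal/mol. This reaction's calculated barrier is 40.4 kcal/mol. The range of eight in ten of the card's barriers has this one over its upper end. The estimate came out 2.0 kcal/mol too low, a miss larger than the card's mean error of 1.1 kcal/mol. At the saddle point, C1-C4: between 1.79 Å and 1.84 Å in eight of ten of the card's reactions, 1.83 Å by the card's estimate, 1.83 Å in the calculation; C3-O7: between 2.12 Å and 2.19 Å in eight of ten of the card's reactions, 2.14 Å by the card's estimate, 2.14 Å in the calculation.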